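`[cH:1]1[cH:9][cH:2][n:6][n:7][cH:4]1.C/[CH:3]=[CH:11]/C`

What changes in this cycloaddition when the methyl group on C11 of the alkene is replaced by a dimethoxyboryl group?

Begin with the groups on the drawn atoms. In the methyl member, `[cH:1]1[cH:9][cH:2][n:6][n:7][cH:4]1.C/[CH:3]=[CH:11]/C>>C[C@H:3]1[C@@H:2]2[CH:9]=[CH:1][C@@H:4]([N:7]=[N:6]2)[C@@H:11]1C`, the alkene carbons C3 and C11 each carry a methyl group, and the ring carbons C2 and C4 stand next to the ring nitrogens N6 and N7. In the dimethoxyboryl member the partner is `C/[CH:3]=[CH:11]/B(OC)OC`: C3 keeps its methyl group and C11 carries the dimethoxyboryl group. The ring `[cH:1]1[cH:9][cH:2][n:6][n:7][cH:4]1` is the same in both. C2-C3 and C4-C11 form in both members. The one change sits on C11, an atom that gains a bond.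

The forecaster reasoned that the ring would draw electron density from the alkene. It reasoned that a methyl group on C11 would offer no empty orbital. The forecaster thought that the empty p orbital on boron would lower the alkene's empty orbital and let the ring's filled orbitals engage the alkene too. The forecaster judged that the two alkoxy groups would keep boron from pulling too hard on the alkene's filled orbital. The forecaster reasoned that the long bond to boron would leave the approach to C11 more open. It expected the alkene with boron on C11 to reach its transition state more easily than the alkene with methyl there. It also guessed a figure for the gap between the two barriers.

Unless something else is named, barriers are counted from the separated molecules and given in electronic energy, in the gas phase, at ωB97M-V/def2-TZVP//B3LYP-D3(BJ)/def2-SVP. The blind forecast that the dimethoxyboryl member would have the lower barrier holds: the barrier in electronic energy above the separated molecules at ωB97M-V/def2-TZVP//B3LYP-D3(BJ)/def2-SVP in the gas phase for the methyl member, 27.2 kcal/mol, is higher than that for the dimethoxyboryl member, 23.8 kcal/mol. From one member to the other, the barrier in electronic energy above the separated molecules at ωB97M-V/def2-TZVP//B3LYP-D3(BJ)/def2-SVP in the gas phase of the dimethoxyboryl member lies 3.4 kcal/mol below that of the methyl member. As for the size of that gap, the blind forecast of 2.0 kcal/mol for the gap by which the dimethoxyboryl member would lie below the other, both barriers taken in electronic energy above the separated molecules at ωB97M-V/def2-TZVP//B3LYP-D3(BJ)/def2-SVP in the gas phase, came out 1.4 kcal/mol too small, which counts as a hit.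

Now look inside the transition states, starting with C4-C11, the forming bond at the varied atom. The bond orders are of Wiberg's kind, in the IAO basis, at B3LYP-D3(BJ)/def2-SVP. The two members are about the same in the mean share of their change in bond order that the two forming bonds have made and the share of its change in bond order that C4-C11 has made, all at the transition state.

The other forming bond, C2-C3, runs to C3, the neighbour of C11. C2-C3 has made 45% of its change in bond order at the transition state of the methyl member, and C2-C3 has made 50% of its change in bond order at the transition state of the dimethoxyboryl member. Within the methyl member, C4-C11 and C2-C3 are about equally far along at the transition state of the methyl member.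

How evenly do the two bonds change in each member? The synchronicity at the transition state of the methyl member, 1.00, is larger than that at the transition state of the dimethoxyboryl member, 0.94.

Where does the saddle point sit on the path? The transition state is central in both members.

And where does the step end, once the bridged product has closed? The reaction energy in electronic energy between the separate, relaxed molecules of the two sides at ωB97M-V/def2-TZVP//B3LYP-D3(BJ)/def2-SVP in the gas phase for the dimethoxyboryl member, -9.3 kcal/mol, is higher than that for the methyl member, -12.1 kcal/mol.

One comparison remains, with the method that gave the geometries. The barrier in electronic energy above the separated molecules at B3LYP-D3(BJ)/def2-SVP in the gas phase for the dimethoxyboryl member, 20.7 kcal/mol, is lower than that for the methyl member, 24.2 kcal/mol.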